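Let us start with the bonds that have to be made and broken, named by their labels, in `CO[C:1]1=[C:5](C=O)[CH2:7][O:4][C:8](=O)[CH2:6]1>>CO[C:1]([C:5](C=O)=[CH2:7])=[CH2:6].O=[C:8]=[O:4]`. Which bonds have to go? C6-C8 breaks, and C7-O4 breaks. Which have to be made? Look for an atom pair that is bonded in the products and unbonded in the reactant, and you find none. Every other change is a change of bond order between neighbours.

Now take the reactant, `CO[C:1]1=[C:5](C=O)[CH2:7][O:4][C:8](=O)[CH2:6]1`, and walk round its ring. You meet six ring atoms: C1, C5, C7, O4, C8 and C6. C1 carries the methoxy group, C5 carries the formyl group, and the ring's carbon-carbon double bond joins these two atoms. C7 is a methylene that links C5 to the ring oxygen O4. C8 is the carbonyl carbon of the ring ester, bonded to O4 on one side and to the methylene C6 on the other. C6 is bonded to C1.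

What do you get when the two breaking bonds are cut? The ring opens into two fragments. One holds C8, O4 and the carbonyl oxygen: that is carbon dioxide, `O=C=O`. The other holds C1, C5, C6 and C7 with the methoxy and formyl groups: that is the diene `C=C(C=O)C(=C)OC`.

What happens at the cut ends? C6 has parted from C8, and C6-C1 rises to a double bond. C7 has parted from O4, and C5-C7 rises to a double bond. O4 keeps C8 as its one neighbour, and O4-C8 rises to a double bond. In the middle of the diene, C1-C5 drops to a single bond. Go round the ring once more and you see that every ring bond of the reactant changes in this step. How high is the barrier to all of this?

No structure was relaxed in a solvent: each number there rests on single points at the gas-phase geometries and is set against the gas phase; energies are electronic, at B3LYP-D3(BJ)/def2-SVP, the barrier counted from the minimum at the reactant end of the path; 0.5 kcal/mol or less counts as about the same. The reactant end of the path is the ring ester, and the other end holds the diene and carbon dioxide. For this step the calculation gives a barrier of 33.8 kcal/mol in the gas phase. For acetonitrile, the conductor-like model lowers the barrier by 1.9 kcal/mol; SMD lowers it by 1.0 kcal/mol. For toluene, the conductor-like model lowers the barrier by 1.0 kcal/mol; SMD lowers it by 0.2 kcal/mol: the second counts as about the same as in the gas phase. Acetonitrile leaves the barrier 0.9 kcal/mol below where toluene leaves it, both in the conductor-like model. By charge is meant the IAO charge. The labelled atoms are the ring atoms of the reactant as drawn, C1, C5, C7, O4, C8 and C6: at them C6-C8 and C7-O4 break, C6-C1, C5-C7 and O4-C8 each rise to a double bond, and C1-C5 drops to a single bond. The labelled atoms bear 0.24 e more charge, whatever its sign, at the transition state than at the reactant end of the path. In every 100 steps computed alike whose labelled atoms bear over 0.10 e more charge, signs aside, at the transition state, acetonitrile in the conductor-like model lowers the barrier in 64, raises it in 16 and leaves it about the same in 20: this step belongs to the 64 with the lower barrier; in SMD acetonitrile lowers this step's barrier.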